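`COc1cccc([Se:4]C)c1.C[C:6](=[O:2])[O:1][OH:5]`

Se4-O5 and H5-O2 have to form, and O5-H5 and O5-O1 have to break, in this reaction: `COc1cccc([Se:4]C)c1.C[C:6](=[O:2])[O:1][OH:5]>>COc1cccc([Se@:4](C)=[O:5])c1.C[C:6]([OH:2])=[O:1]`. The step drawn here, read from left to right, is an oxidation of a selenide to the selenoxide by a peracid.

I start with the selenide, `COc1cccc([Se:4]C)c1`. Its selenium, Se4, carries a methyl group and a benzene ring. The ring also bears a methoxy group, with one ring carbon between that group and the selenium. Nothing on the ring changes in the drawing. Now the peracid, `C[C:6](=[O:2])[O:1][OH:5]`. C6 bears a methyl group, a double bond to O2 and a single bond to O1. O1 is bonded to O5, and O5 carries H5. So O5 is the atom that travels: it leaves O1 and ends on Se4, as the oxygen of the selenoxide, `COc1cccc([Se@:4](C)=[O:5])c1`. H5 leaves O5 and ends on O2. On the acid side, O1-C6 rises to a double bond and C6-O2 drops to a single bond, and that gives `CC(=O)O`. The selenium starts with two carbon neighbours and ends with those two plus O5. I commit to that map of the atoms.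

Now I need a yardstick. Unless something else is named, barriers are counted from the complex of the two partners and given in electronic energy, in the gas phase, at B3LYP-D3(BJ)/def2-SVP. Bond orders are Wiberg bond orders in the IAO basis and charges are IAO charges.

I walk the path. My eyes go to Se4 and O5, then to O5 and O1, and I keep H5 in view. Once 25% of the stretch of the path in which the bonds change lies behind, the electronic energy at B3LYP-D3(BJ)/def2-SVP in the gas phase has come to 9.4 kcal/mol above the complex of the two partners; Se4-O5 measures 2.40 Å (bond order 0.34), H5-O2 measures 1.80 Å (0.09), O5-H5 measures 0.99 Å (0.77), O5-O1 measures 1.72 Å (0.62).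

Where does the transition state lie? The transition state lies at 29% of the stretch of the path in which the bonds change. The path runs in one stage. How high is that saddle point? The calculation has a barrier that comes to 9.5 kcal/mol above the complex of the two partners, in electronic energy at B3LYP-D3(BJ)/def2-SVP in the gas phase. Beside it I set a barrier that comes to 18.0 kcal/mol above the complex of the two partners, in electronic energy at ωB97M-V/def2-TZVP//B3LYP-D3(BJ)/def2-SVP in the gas phase.

How far have the bonds come there? The four forming and breaking bonds have made 21% of their change in bond order at the transition state, on average: by that measure (under 40% early, over 60% late) it is early; where it lies on the way, in per cent of the stretch, is another measure. Which is further along at that point, O5-O1 or O5-H5? O5-O1 is further along than O5-H5 at the transition state. And Se4-O5 against O5-H5? At the transition state, O5-H5 is less advanced than Se4-O5. And H5-O2 against O5-H5? H5-O2 is further along than O5-H5 at the transition state.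

I move on along the path. My attention stays on O5-O1, then goes to H5-O2. Once 51% of the stretch of the path in which the bonds change lies behind, the electronic energy at B3LYP-D3(BJ)/def2-SVP in the gas phase has come to 7.0 kcal/mol above the complex of the two partners; Se4-O5 measures 2.11 Å (bond order 0.63), H5-O2 measures 1.75 Å (0.12), O5-H5 measures 1.01 Å (0.74), O5-O1 measures 2.01 Å (0.32). At 51% of that stretch the path is not yet at its end: the energy there lies 45.8 kcal/mol above the minimum at the product end of the path. The calculation gives a reaction energy that comes to -38.8 kcal/mol between the minima at the two ends of the path, in electronic energy at B3LYP-D3(BJ)/def2-SVP in the gas phase.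

Do the bonds change together or one after the other? Along the path O5-O1 changes before O5-H5. Along the path Se4-O5 changes before O5-H5. Along the path H5-O2 and O5-H5 change together.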